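We begin with the ring of atoms in which the bonds change, and we write the step on the board: `C/[N+:6]([O-:7])=[CH:2]/C#N.FC(F)(F)[N:3]=[CH2:1]>>C[N:6]1[O:7][N:3](C(F)(F)F)[CH2:1][C@H:2]1C#N`. As drawn, from left to right, this step is a 1,3-dipolar cycloaddition of a nitrone to an imine. This way round is one of two ways in which these two partners could add; calculation alone does not settle which way such partners take in an experiment.

Let us walk round the ring. At the saddle point the reacting atoms C2, N6, O7, N3 and C1 form a ring of five atoms, and its shape is exo. C2 carries the cyano group, N6 carries the methyl group, and N3 carries the trifluoromethyl group. The new bonds are C2-C1 and O7-N3. C2-N6 drops to a single bond, and C1-N3 drops to a single bond.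

We take the saddle point and the minima on both sides as optimised at B3LYP-D3(BJ)/def2-SVP, in the gas phase. Every other level on our board is a single point on those geometries. How high is the barrier at each level, and what happens to the reaction energy? Unless the sentence names something else, read every energy as electronic energy at B3LYP-D3(BJ)/def2-SVP in the gas phase and every barrier as measured from the separated molecules.

The step carries a 16.2 kcal/mol barrier at B3LYP-D3(BJ)/def2-SVP in the gas phase, in electronic energy, above the separated molecules. Now the single points, beginning with the level that differs from the geometry's own in its basis set alone. Here we read a 15.6 kcal/mol barrier at B3LYP-D3(BJ)/6-31G(d)//B3LYP-D3(BJ)/def2-SVP in the gas phase, in electronic energy, above the separated molecules. The level with another functional and another basis set gives a 22.5 kcal/mol barrier at M06-2X/def2-TZVP//B3LYP-D3(BJ)/def2-SVP in the gas phase, in electronic energy, above the separated molecules.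

Now the product side, with the ring closed in `CN1ON(C(F)(F)F)C[C@H]1C#N`. The calculation has a 6.1 kcal/mol reaction energy at B3LYP-D3(BJ)/def2-SVP in the gas phase, in electronic energy, between the separate, relaxed molecules of the two sides. The first single point comes to a 4.2 kcal/mol reaction energy at B3LYP-D3(BJ)/6-31G(d)//B3LYP-D3(BJ)/def2-SVP in the gas phase, in electronic energy, between the separate, relaxed molecules of the two sides. The second comes to a 2.9 kcal/mol reaction energy at M06-2X/def2-TZVP//B3LYP-D3(BJ)/def2-SVP in the gas phase, in electronic energy, between the separate, relaxed molecules of the two sides.

How far does each single point stand from the barrier on the geometry's own level? Taking them in the same order, in electronic energy in the gas phase, the change from B3LYP-D3(BJ)/def2-SVP to B3LYP-D3(BJ)/6-31G(d)//B3LYP-D3(BJ)/def2-SVP moves the barrier, counted from the separated molecules, by 0.6 kcal/mol: the two values count as about the same. For the second single point, in electronic energy in the gas phase, the change from B3LYP-D3(BJ)/def2-SVP to M06-2X/def2-TZVP//B3LYP-D3(BJ)/def2-SVP raises the barrier, counted from the separated molecules, by 6.3 kcal/mol.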